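Which bonds have to be made and broken in `CC[C:7]#[N+:3][CH2-:2].C[C:1]([N+](=O)[O-])=[CH2:9]>>CC[C:7]1=[N:3][CH2:2][C@:1](C)([N+](=O)[O-])[CH2:9]1`, and what barrier does the calculation give for that step?

As drawn, from left to right, this step is a 1,3-dipolar cycloaddition of a nitrile ylide to an alkene. Two bonds have to be made, C7-C9 and C2-C1. Each of them joins a carbon of the ylide to a carbon of the alkene. No bond has to be broken outright: C9-C1 drops to a single bond, and the triple bond between C7 and N3 is drawn as a double bond in the product.

Take the ylide, `[CH2-:2][N+:3]#[C:7]CC`, from its reacting end. C7 carries an ethyl group and is triple-bonded to N3. N3 bears a formal positive charge and is also bonded to C2. C2 is a methylene end with a formal negative charge. C7 and C2 are therefore the two atoms of the ylide that take on new partners, and N3 stands between them.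

Now the alkene, `[CH2:9]=[C:1](C)[N+](=O)[O-]`. Its double bond joins C1 to C9. C1 carries a methyl group and a nitro group, while C9 is a bare methylene end with two hydrogens. As drawn, the methylene end C9 pairs with C7, and the substituted carbon C1 pairs with C2.

What is new in the product, `CC[C:7]1=[N:3][CH2:2][C@:1](C)([N+](=O)[O-])[CH2:9]1`, is a five-membered ring of C7, N3, C2, C1 and C9. The formal charges on N3 and C2 are gone, and the nitro group keeps its own. C7 still bears the ethyl group, and C1 is now a stereocentre bearing the methyl and nitro groups.

Geometries from B3LYP-D3(BJ)/def2-SVP; on them electronic energies in the gas phase, barriers from the complex of the two partners. Counted from the separated molecules this step's barrier at B3LYP/def2-SVP is 1.2 kcal/mol: the two first bind to a complex 1.9 kcal/mol below them, and it is from that complex that the climb to the saddle point starts; so the barriers here count from it. One caution: in a basis of this size each partner borrows the other's basis functions once the two are close, which lowers the complex and the transition state by a few kcal/mol against the separated molecules (basis-set superposition). This step's barrier is 3.1 kcal/mol at B3LYP/def2-SVP and 1.5 kcal/mol at B3LYP-D3(BJ)/def2-SVP: it moves by -1.6 kcal/mol. Its class, 193 steps computed alike, has a median of -2.3 kcal/mol for that change, with eight of ten from -3.2 kcal/mol to -1.1 kcal/mol: this step lies inside that span. A next step of this class computed alike: its barrier at B3LYP/def2-SVP plus the class's median, give or take 1.2 kcal/mol, is what to expect at B3LYP-D3(BJ)/def2-SVP: it held in eight of ten or more of these steps. For this step the sum is 0.8 kcal/mol and the barrier at B3LYP-D3(BJ)/def2-SVP 1.5 kcal/mol: 0.7 kcal/mol apart, within the allowance; with nothing added the two barriers lie 1.6 kcal/mol apart; this step is itself among the 193 steps counted.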